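In `CCOC(=O)C[C@:9]1([O:4]CC)[N:1]=[N:6]1>>CCOC(=O)C[C:9][O:4]CC.[N:1]#[N:6]`, the ring carbon C9 carries two groups outside the ring: an ethoxy group, bound through O4, and a methylene group whose other neighbour is the carbonyl carbon of an ethyl ester. The step drawn here, read from left to right, is a loss of dinitrogen from a diazirine to a carbene.

The reactant `CCOC(=O)C[C:9]1([O:4]CC)[N:1]=[N:6]1` is a three-membered ring of C9, N1 and N6, with a double bond between the two nitrogen atoms and a single bond from each of them to C9. Neither nitrogen bears a further substituent. C9 has four neighbours in the reactant, N1, N6, O4 and the methylene carbon, and none of them is hydrogen. The product side holds two separate molecules. The carbene `CC[O:4][C:9]CC(=O)OCC` has C9 with two neighbours, O4 and the methylene carbon, and the ester group stands one carbon away from it. The second molecule, `[N:1]#[N:6]`, is dinitrogen, made of N1 and N6. Two bonds break, C9-N1 and C9-N6, in the same step. The bond N1-N6, drawn double in the ring, rises to a triple bond in dinitrogen. The product side has no bond between atoms that were unbonded in the reactant.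

Only the level of the energy changes: the geometries are those of B3LYP-D3(BJ)/def2-SVP; all energies are electronic energies in the gas phase; each reaction energy is taken between the separate, relaxed molecules of the two sides. For this step the calculation gives a reaction energy of 1.2 kcal/mol at M06-2X/def2-TZVP and of -1.2 kcal/mol at ωB97M-V/def2-TZVP: a shift of -2.4 kcal/mol; so the reaction energy changes sign with the level. Within the class, over 107 counted steps, the shift has a median of -2.6 kcal/mol, eight of ten from -2.9 kcal/mol to -1.8 kcal/mol; among those counted, this step lies inside that span. As to a further step of the class, its reaction energy at M06-2X/def2-TZVP less 2.6 kcal/mol stands for the one at ωB97M-V/def2-TZVP, give or take 0.8 kcal/mol (how far the span above reaches from its median); the margin tells how well the one level can stand in for the other in this class, not how accurate either is. Worked on this step, 1.2 kcal/mol less 2.6 kcal/mol makes -1.4 kcal/mol, against -1.2 kcal/mol at ωB97M-V/def2-TZVP, a gap of 0.2 kcal/mol, inside the margin.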